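`COc1cccc(C[S@H+:4][SiH2-:3])c1`

Sulfur S4 carries three groups as drawn: a benzyl group whose ring holds a methoxy group meta to the methylene carbon, the hydrogen H4, and the silicon atom Si3, which itself bears two further hydrogens, in the reaction `COc1cccc(C[S@H+:4][SiH2-:3])c1>>COc1cccc(C[S:4][SiH3:3])c1`. As drawn, from left to right, this step is a shift of a hydrogen from sulfur to silicon in the Lewis adduct of a silylene with a single thiol molecule, the second half of the insertion into the S-H bond, computed in the gas phase. In the reactant, S4 has a formal positive charge and Si3 a formal negative charge, and no other atom carries one, so the molecule is neutral overall. Each of these two atoms has three bonds as drawn. The methylene carbon is the only carbon attached to a reacting atom, and it links S4 to the ring. Two bonds change, and they share the atom H4: the S4-H4 bond breaks and the Si3-H4 bond forms. H4 is bonded to S4 in the reactant and to the neighbouring atom Si3 in the product. What is new in the product `COc1cccc(C[S:4][SiH3:3])c1` is the Si3-H4 bond: Si3 now bears three hydrogens and no formal charge, and S4, with no formal charge either, bears the methylene carbon and Si3. In this class one molecule passes through the saddle point; its barriers here are measured from the reactant at its lowest located minimum, at B3LYP-D3(BJ)/def2-SVP, on that level's own geometries and harmonic frequencies, the gas ideal at 1 atm, 298.15 K. From electronic to Gibbs free energy a barrier adds three changes: zero-point energy, thermal enthalpy, and entropy times minus the temperature. This step has an electronic barrier of 15.7 kcal/mol; in free energy it stands at 13.4 kcal/mol: a correction of -2.3 kcal/mol. The median of the corrections over 141 counted steps of this class is -2.2 kcal/mol; between -2.8 kcal/mol and -1.7 kcal/mol lie four of five; the step told here lies inside that range. For a further step of the class: its electronic barrier less 2.2 kcal/mol, margin 0.6 kcal/mol: enough in at least four of five counted steps. 15.7 kcal/mol less 2.2 kcal/mol leaves 13.5 kcal/mol; computed: 13.4 kcal/mol; the gap, 0.1 kcal/mol, lies inside the margin.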